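Start with the drawn structures: `o1[cH:7][cH:4][cH:5][cH:6]1.NC(=O)[CH:1]=[CH2:2]>>NC(=O)[C@@H:1]1[C@@H:6]2O[C@@H:7]([CH:4]=[CH:5]2)[CH2:2]1`. The ring oxygen is bonded to both C7 and C6, the two ring carbons that take on new bonds, and C1 carries the carbamoyl group while C2 is a methylene end. The step drawn here, read from left to right, is a Diels-Alder reaction.

Which bonds change? C7-C2 and C6-C1 form, C2-C1, C4-C7 and C5-C6 drop to single bonds and C4-C5 rises to a double bond. The oxygen stays on C7 and C6, now as a bridge between them.

Where do the geometries come from? Optimisation at B3LYP-D3(BJ)/def2-SVP supplies the minima on both sides and the saddle point. That saddle point is exo, with the carbamoyl group as the reference group. Every other level below is a single point on those geometries. Three questions stay open: how high is the barrier at each level, what reaction energy does each level give, and how far does each barrier lie from the value at the geometry's own level?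

How high is the barrier? Here the level is B3LYP-D3(BJ)/def2-SVP in the gas phase, energies are told in electronic energy and a barrier is measured from the separated molecules, save where something else is named. The calculation assigns the step a barrier that comes to 16.9 kcal/mol in electronic energy above the separated molecules at B3LYP-D3(BJ)/def2-SVP in the gas phase. The first single point on the same structures yields a barrier that comes to 20.2 kcal/mol in electronic energy above the separated molecules at B3LYP-D3(BJ)/def2-TZVP//B3LYP-D3(BJ)/def2-SVP in the gas phase. The second, which keeps the basis set of the optimisation, yields a barrier that comes to 12.9 kcal/mol in electronic energy above the separated molecules at PBE0-D3(BJ)/def2-SVP//B3LYP-D3(BJ)/def2-SVP in the gas phase. The third brings a barrier that comes to 16.2 kcal/mol in electronic energy above the separated molecules at M06-2X/6-31G(d)//B3LYP-D3(BJ)/def2-SVP in the gas phase. The fourth brings a barrier that comes to 21.8 kcal/mol in electronic energy above the separated molecules at ωB97X-D/def2-TZVP//B3LYP-D3(BJ)/def2-SVP in the gas phase.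

What reaction energy belongs to each level? The optimisation level itself yields a -12.6 kcal/mol reaction energy in electronic energy between the separate, relaxed molecules of the two sides at B3LYP-D3(BJ)/def2-SVP in the gas phase. In the same sequence of single points, the first stands at a -7.3 kcal/mol reaction energy in electronic energy between the separate, relaxed molecules of the two sides at B3LYP-D3(BJ)/def2-TZVP//B3LYP-D3(BJ)/def2-SVP in the gas phase. The second stands at a -21.7 kcal/mol reaction energy in electronic energy between the separate, relaxed molecules of the two sides at PBE0-D3(BJ)/def2-SVP//B3LYP-D3(BJ)/def2-SVP in the gas phase. The third stands at a -19.0 kcal/mol reaction energy in electronic energy between the separate, relaxed molecules of the two sides at M06-2X/6-31G(d)//B3LYP-D3(BJ)/def2-SVP in the gas phase. The fourth stands at a -13.6 kcal/mol reaction energy in electronic energy between the separate, relaxed molecules of the two sides at ωB97X-D/def2-TZVP//B3LYP-D3(BJ)/def2-SVP in the gas phase.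

How far does each single point lie from the geometry's own level? For the first of them, going from B3LYP-D3(BJ)/def2-SVP to B3LYP-D3(BJ)/def2-TZVP//B3LYP-D3(BJ)/def2-SVP, in electronic energy in the gas phase, raises the barrier, counted from the separated molecules, by 3.3 kcal/mol. For the second, going from B3LYP-D3(BJ)/def2-SVP to PBE0-D3(BJ)/def2-SVP//B3LYP-D3(BJ)/def2-SVP, in electronic energy in the gas phase, lowers the barrier, counted from the separated molecules, by 4.0 kcal/mol. For the third, going from B3LYP-D3(BJ)/def2-SVP to M06-2X/6-31G(d)//B3LYP-D3(BJ)/def2-SVP, in electronic energy in the gas phase, moves the barrier, counted from the separated molecules, by 0.7 kcal/mol: the two values count as about the same. For the fourth, going from B3LYP-D3(BJ)/def2-SVP to ωB97X-D/def2-TZVP//B3LYP-D3(BJ)/def2-SVP, in electronic energy in the gas phase, raises the barrier, counted from the separated molecules, by 4.9 kcal/mol.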